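What is the barrier of this step, and how far does the number differ from one level of theory to another? The ring of atoms in which the bonds change holds six atoms at the saddle point of `CO/[CH:8]=[CH:4]/[CH:1]=[CH2:7].CO/[CH:5]=[CH:6]/[N+](=O)[O-]>>CO[C@H:8]1[CH:4]=[CH:1][CH2:7][C@H:6]([N+](=O)[O-])[C@H:5]1OC`, and these are C8, C4, C1, C7, C6 and C5. As drawn, from left to right, this step is a Diels-Alder reaction.

On the left stand two open chains. In `[CH2:7]=[CH:1]/[CH:4]=[CH:8]/OC`, C8 carries a methoxy group and is double-bonded to C4, C4 is joined to C1, and C1 is double-bonded to the methylene end C7. In `CO/[CH:5]=[CH:6]/[N+](=O)[O-]`, C5 carries the other methoxy group, C6 carries the nitro group, and C5 is double-bonded to C6. Two bonds form, C7-C6 and C8-C5, so the chain from C8 to C7 is closed through C6 and C5. C1-C4 rises to a double bond. C7-C1 drops to a single bond, C4-C8 drops to a single bond and C6-C5 drops to a single bond. The transition state has the exo shape, with the nitro group as the reference group.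

The saddle point and the minima on both sides were optimised at B3LYP-D3(BJ)/def2-SVP in the gas phase, and each further level is a single point on those same geometries. How high is the barrier at the geometry's own level, what does each other level give, and how large is each shift? Unless something else is named, an energy here is an electronic energy at B3LYP-D3(BJ)/def2-SVP in the gas phase and a barrier is counted from the separated molecules.

For the geometry's own level, the calculation places the saddle point at a barrier of 14.8 kcal/mol in electronic energy above the separated molecules at B3LYP-D3(BJ)/def2-SVP in the gas phase. The step as a whole comes to a reaction energy of -35.7 kcal/mol in electronic energy between the separate, relaxed molecules of the two sides at B3LYP-D3(BJ)/def2-SVP in the gas phase.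

What remains once the dispersion term is left out? The same basis set then carries a barrier of 25.7 kcal/mol in electronic energy above the separated molecules at B3LYP/def2-SVP//B3LYP-D3(BJ)/def2-SVP in the gas phase. The two sides of the step stand at a reaction energy of -26.7 kcal/mol in electronic energy between the separate, relaxed molecules of the two sides at B3LYP/def2-SVP//B3LYP-D3(BJ)/def2-SVP in the gas phase. At B3LYP-D3(BJ)/def2-SVP, in electronic energy, the D3(BJ) dispersion term lowers the barrier, counted from the separated molecules, by 10.9 kcal/mol.

What does a change of basis set bring for this functional? On those same geometries the calculation yields a barrier of 25.6 kcal/mol in electronic energy above the separated molecules at B3LYP/6-31G(d)//B3LYP-D3(BJ)/def2-SVP in the gas phase. For the whole step it yields a reaction energy of -26.9 kcal/mol in electronic energy between the separate, relaxed molecules of the two sides at B3LYP/6-31G(d)//B3LYP-D3(BJ)/def2-SVP in the gas phase. In electronic energy in the gas phase, the change from B3LYP-D3(BJ)/def2-SVP to B3LYP/6-31G(d)//B3LYP-D3(BJ)/def2-SVP raises the barrier, counted from the separated molecules, by 10.8 kcal/mol.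

And a second functional, on that same basis set? On those geometries the result is a barrier of 16.5 kcal/mol in electronic energy above the separated molecules at M06-2X/6-31G(d)//B3LYP-D3(BJ)/def2-SVP in the gas phase. The whole step comes to a reaction energy of -42.7 kcal/mol in electronic energy between the separate, relaxed molecules of the two sides at M06-2X/6-31G(d)//B3LYP-D3(BJ)/def2-SVP in the gas phase. In electronic energy in the gas phase, the change from B3LYP-D3(BJ)/def2-SVP to M06-2X/6-31G(d)//B3LYP-D3(BJ)/def2-SVP raises the barrier, counted from the separated molecules, by 1.7 kcal/mol.

What happens when this second functional moves to the triple-zeta basis set? The saddle point now stands at a barrier of 20.5 kcal/mol in electronic energy above the separated molecules at M06-2X/def2-TZVP//B3LYP-D3(BJ)/def2-SVP in the gas phase. Next comes a reaction energy of -35.8 kcal/mol in electronic energy between the separate, relaxed molecules of the two sides at M06-2X/def2-TZVP//B3LYP-D3(BJ)/def2-SVP in the gas phase. In electronic energy in the gas phase, the change from B3LYP-D3(BJ)/def2-SVP to M06-2X/def2-TZVP//B3LYP-D3(BJ)/def2-SVP raises the barrier, counted from the separated molecules, by 5.7 kcal/mol.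

One functional remains, on that same basis set. It gives a barrier of 23.3 kcal/mol in electronic energy above the separated molecules at ωB97X-D/def2-TZVP//B3LYP-D3(BJ)/def2-SVP in the gas phase. For the two sides it gives a reaction energy of -35.9 kcal/mol in electronic energy between the separate, relaxed molecules of the two sides at ωB97X-D/def2-TZVP//B3LYP-D3(BJ)/def2-SVP in the gas phase. In electronic energy in the gas phase, the change from B3LYP-D3(BJ)/def2-SVP to ωB97X-D/def2-TZVP//B3LYP-D3(BJ)/def2-SVP raises the barrier, counted from the separated molecules, by 8.5 kcal/mol.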